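Let us take this case the way the forecaster had to take it. What could the forecaster see? Only the drawn structures, the list of bonds that change, and the question. What could it not see? Any number of the calculation. You have the same drawings in front of you: the reactant is `C(O/[CH:2]=[N:1]/[H])[CH:8]=[O:4]` and the product is `C(O[C:2]#[N:1])[CH2:8][OH:4]`.

Read the drawings with me. In the reactant H2 sits on C2 and H1 sits on N1. In the product the former H2 sits on C8 and the former H1 sits on O4. So four bonds to hydrogen change: C2-H2 breaks, N1-H1 breaks, C8-H2 forms, O4-H1 forms. How many atoms make up the ring of reacting atoms? Six: N1, H1, O4, C8, H2 and C2.

Now the reasoning toward the guesses. The forecaster pictured both hydrogens shifting in one cyclic transition state with no charged intermediate. The forecaster reasoned that the tether between the two reacting groups would fuse a second ring onto the ring of six, and it reasoned that this geometry would add a cost of its own. On top of that it expected to pay for breaking two bonds to hydrogen while their replacements would be only partly made. From these costs the forecaster inferred a barrier of the kind it thought typical of double hydrogen transfers of this sort. What about the position of the transition state? The forecaster argued that adding hydrogen to the aldehyde should roughly offset taking hydrogen from the other fragment, so it expected a central transition state. And the two breaking bonds? The forecaster judged the transfer from carbon to carbon to be the costlier one. It expected C2-H2 to be stretched more than N1-H1, since it thought that the transfer from nitrogen would come later.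

That is the forecast. Next you need to know where the numbers come from.

The data set of Grambow, Pattanaik and Green gives the saddle point and the energies at ωB97X-D3/def2-TZVP: electronic energies in the gas phase, each side as the set optimised it. Ours, at B3LYP-D3(BJ)/def2-SVP on the set's geometries, are the bond orders (Wiberg, IAO basis), the IAO charges and any energy named at that level. The set checked that the motion of the imaginary mode fits the bonds that change, and it reports no path followed down from the saddle point.

Look at the geometry of the saddle point before anything else. For the bond from C2 to its hydrogen, the calculation gives a C2-H2 distance of 1.09 Å in the reactant. For the bond from N1 to its hydrogen, it gives an N1-H1 distance of 1.01 Å. At the saddle point the four distances stand as C8-H2 at 1.30 Å and O4-H1 at 1.48 Å and C2-H2 at 1.38 Å and N1-H1 at 1.16 Å at the transition state. The mode that belongs to this point has a single imaginary frequency of 1484i cm-1.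

How far has each bond come? On the hydrogen between the two carbons: C2-H2 stands at 59% of its change in bond order at the transition state, and C8-H2 stands at 54% of its change in bond order. On the hydrogen between nitrogen and oxygen: N1-H1 stands at 35% of its change in bond order, and O4-H1 stands at 32% of its change in bond order. Comparing the two breaking bonds: C2-H2 is further along than N1-H1 at the transition state. Over all four, the four forming and breaking bonds have made 45% of their change in bond order on average at the transition state. The calculation also gives a synchronicity of 0.83 at the transition state.

The two heavy-atom bonds of the ring have their say as well: the calculation gives an N1-C2 bond order of 2.18 at the transition state and a C8-O4 bond order of 1.37.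

How high is the saddle point? The calculation gives a barrier of 91.1 kcal/mol above the reactant. Between the two sides it gives a reaction energy of 11.8 kcal/mol. For the way back it gives a reverse barrier of 79.2 kcal/mol above the product. At this level the forward reaction is more uphill than the forecaster's guess of a rough offset implied.

Now go through the items one at a time. On the position of the transition state: the blind forecast that the transition state would be central holds: this is a central transition state. On the bond from C2 to H2: the blind forecast of 1.35 Å for C2-H2 at the transition state came out 0.03 Å too short, which counts as a hit. On the bond from N1 to H1: the forecast of 1.25 Å for N1-H1 came out 0.09 Å too long, which counts as a hit. On the height of the saddle point: the blind forecast of 40.0 kcal/mol for the barrier came out 51.1 kcal/mol too low.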